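`C[C@@H:6]1[C:9](=O)[CH:5]=[C:8]1c1c(F)c(F)c(F)c(F)c1F>>C/[CH:6]=[C:8](/c1c(F)c(F)c(F)c(F)c1F)[CH:5]=[C:9]=O`

`C[C@@H:6]1[C:9](=O)[CH:5]=[C:8]1C1CCC1>>C/[CH:6]=[C:8](/C1CCC1)[CH:5]=[C:9]=O`

As drawn, from left to right, either reaction is an electrocyclic ring opening of a cyclobutenone to a vinylketene.

What stays the same in both reactions is a cyclobutenone core carrying one methyl group, and the set of bonds that change in it. The four-membered ring runs through C6, C9, C5 and C8, in that sequence. C6 is a saturated stereocentre bearing the methyl group and a hydrogen, C9 is the carbonyl carbon, and C5 bears a hydrogen and is double-bonded to C8. In the pentafluorophenyl member and the cyclobutyl member alike, the C9-C6 bond breaks, which opens the ring, and no bond forms between atoms that were previously unconnected. C9-C5 rises to a double bond, C5-C8 drops to a single bond, and C8-C6 rises to a double bond. The one group that differs sits on C8, which is itself a reacting atom: C5-C8 and C8-C6 both meet there, and C8 is bonded directly to C6, one end of the broken bond. The pentafluorophenyl member carries a benzene ring with five fluorine atoms at this position, attached through its one carbon that bears no fluorine. The cyclobutyl member carries a saturated ring of four carbons, attached through a carbon bearing one hydrogen. Each product is an open chain running from the methyl group through C6, C8, C5 and C9 to the oxygen, with the differing group still on C8.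

No structure is optimised anew in the solvent model: the geometries are the gas-phase ones; either member's barrier starts from the reactant at its lowest located minimum; the barriers are given in electronic energy, all of them at B3LYP-D3(BJ)/def2-SVP; gaps of 1.0 kcal/mol or less are left uncalled.

In the gas phase one finds a barrier of 30.7 kcal/mol for the pentafluorophenyl member and of 29.5 kcal/mol for the cyclobutyl member: the two lie 1.2 kcal/mol apart, and the cyclobutyl member has the lower barrier.

In a conductor-like polarizable continuum model of toluene the barrier is 31.7 kcal/mol for the pentafluorophenyl member and 30.6 kcal/mol for the cyclobutyl member, a gap of 1.1 kcal/mol with the cyclobutyl member as the lower.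

The pentafluorophenyl member's barrier moves by +1.0 kcal/mol from the gas phase to the conductor-like model of toluene, the cyclobutyl member's by +1.1 kcal/mol; taken as the cyclobutyl member's barrier less the pentafluorophenyl member's, the gap is -1.2 kcal/mol in the gas phase and -1.1 kcal/mol in the conductor-like model of toluene, a move of 0.1 kcal/mol.

Taking the counted pairs of the class together, 350 pairs of 307 reactions, by size, the median move is 0.8 kcal/mol for a barrier and 0.2 kcal/mol for a gap, and eight gaps of ten move by 0.4 kcal/mol or less; where the gap is called in the gas phase, in 237 pairs, the order holds in the conductor-like model of toluene in 224, turns in none and is too close to call in 13; the count takes in this pair too.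

With a further pair of the class in view, the estimate of the gap in the conductor-like model of toluene is the gap in the gas phase, to within 0.4 kcal/mol in eight cases of ten; the barriers themselves move at least twice as far: 0.8 kcal/mol in the median against 0.2 kcal/mol; none of these numbers says how accurate the continuum model is.

Here the gap moves by 0.1 kcal/mol, which is within the allowance of 0.4 kcal/mol; and the order stands: the lower barrier is the cyclobutyl member's in the gas phase and in the conductor-like model of toluene.

How often such an estimate holds was counted on some computed cases of the class; for further cases it may hold less often.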